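`[H]/[N:8]=[N:6]/[C:7](=C)[C:1](N)=O`

Which bonds change in this step of one molecule, where does the correction of its barrier stand among the steps of its class, and what margin goes with a further step of that class?

The ring of atoms in which the bonds change has four members at the saddle point, C1, C7, N6 and N8, in the step `[H]/[N:8]=[N:6]/[C:7](=C)[C:1](N)=O>>C=[C:7]=[N:6][NH:8][C:1](N)=O`. In this step, as in every member of its class, a carbon-nitrogen bond forms, a carbon-carbon bond breaks, a carbon-nitrogen single bond becomes a double bond and a nitrogen-nitrogen double bond becomes a single bond; the members are steps that start from one molecule, all from a public data set and recomputed here. Membership goes by the changing bonds and by which of them share an atom, not by what else the molecule bears; the largest member has 10 non-hydrogen atoms.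

The reactant `[H]/[N:8]=[N:6]/[C:7](=C)[C:1](N)=O` is an open chain. C7 bears a methylene end by a double bond, and it is joined to C1 and to N6 by single bonds. C1 is the carbon of a primary amide group, with its carbonyl oxygen and its amino group. N6 is bonded to N8 by a double bond, and N8 carries a single hydrogen. C1 and N8 are the two ends of the chain C1-C7-N6-N8.

In the step, C1-C7 breaks and C1-N8 forms, which joins the two ends of that chain and parts C1 from C7. C7-N6 rises to a double bond and N6-N8 drops to a single bond.

New in the product `C=[C:7]=[N:6][NH:8][C:1](N)=O` is a urea unit: C1 is bonded to N8, to the amino group and to the carbonyl oxygen. Also new is a cumulated chain of three heavy atoms, in which C7 bears two double bonds, one to the methylene end and one to N6. N8 now bears N6, C1 and its hydrogen.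

B3LYP-D3(BJ)/def2-SVP for energies, geometries and harmonic frequencies alike, an ideal gas at 298.15 K and 1 atm; in this class one molecule passes through the saddle point, and barriers count from the minimum at the reactant end of the path. Zero-point energy, thermal enthalpy and entropy all change on the way up; the first two changes, and minus the temperature times the third, make the electronic barrier a free energy of activation. For this step the calculation gives 66.6 kcal/mol in electronic energy and 64.0 kcal/mol in free energy: its correction is -2.6 kcal/mol. -0.1 kcal/mol is the entropy term by itself: translation and nearly all rotation of the single molecule carry through to the saddle point unchanged. -1.6 kcal/mol is the median correction over 31 of the class's steps, and -2.7 kcal/mol to -0.6 kcal/mol holds four in five of them; the step told here lies inside that range. With 1.6 kcal/mol taken off, the electronic barrier met the barrier in free energy within 1.1 kcal/mol in at least four of five counted steps; the same serves for a further step of the class. Applied here the rule yields 65.0 kcal/mol, the calculation 64.0 kcal/mol; that leaves 1.0 kcal/mol, which is inside the margin.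

How often such an estimate holds was counted on some computed cases of the class; for further cases it may hold less often.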